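`COC[C@H:8]1[CH2:9][C@H:11]2[CH:10]=[CH:2][C@@H:6]1[CH:5]=[CH:4]2`

The methoxymethyl group is the only substituent of the bicyclic reactant, and it sits on C8. Its neighbour in the bridge, C9, is a bare methylene. C8 is also bonded to C6 and C9 is also bonded to C11, so the two-carbon bridge of C8 and C9 spans a six-membered ring made of C11, C10, C2, C6, C5 and C4. That ring holds two double bonds, C10-C2 and C5-C4. Each of the ring atoms C6 and C11 therefore has one carbon of each double bond as a neighbour: C6 stands next to C2 and C5, and C11 stands next to C10 and C4. The methoxy oxygen lies one carbon away from C8, outside the ring and the bridge.

The step as drawn is `COC[C@H:8]1[CH2:9][C@H:11]2[CH:10]=[CH:2][C@@H:6]1[CH:5]=[CH:4]2>>COC[CH:8]=[CH2:9].[cH:11]1[cH:10][cH:2][cH:6][cH:5][cH:4]1`. As drawn, from left to right, this step is a retro-Diels-Alder loss of an alkene from a bicyclooctadiene to an arene. Two bonds break, C11-C9 and C6-C8. C8-C9 rises to a double bond. The alkene `[CH2:9]=[CH:8]COC` leaves with the methoxymethyl group on C8. C11-C10, C11-C4, C2-C6 and C6-C5 gain double-bond character. The six ring atoms make up the arene `c1ccccc1`.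

From these structures one would expect a single transition state, with both bridge bonds stretching in the same event and no intermediate on the way. The forecaster reasoned that the two bonds need not stretch to the same degree. It expected a loosening bond to leave radical or partial charge character on its carbon, and it expected the substituted C8 to tolerate that character better than the methylene C9. The forecaster argued that the bond at the substituted carbon should also be the weaker one, so C6-C8 should lengthen ahead of C11-C9. The height of the barrier would come from the cost of breaking two sigma bonds, and the forming arene should lower that cost. The forecaster expected the substituent on C8 to give further relief through the uneven stretching. It reasoned that the bonds would have to stretch before the stabilization of the arene could be felt, so the transition state should sit midway between the two ends of the path, with both bridge bonds lengthened but unbroken.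

The calculation now takes over. The level is B3LYP-D3(BJ)/def2-SVP in the gas phase and the energies are given in electronic energy, unless something else is named; a barrier is counted from the minimum at the reactant end of the path. By bond order is meant the Wiberg bond order in the IAO basis, by charge the IAO charge. The place to look is the pair of bridge bonds, C11-C9 and C6-C8, at the opening of the stretch in which the bonds change. 2% into the stretch of the path in which the bonds change, the electronic energy at B3LYP-D3(BJ)/def2-SVP in the gas phase stands at 6.0 kcal/mol above the minimum at the reactant end of the path; C11-C9 is 1.67 Å long (bond order 0.90), C6-C8 is 1.73 Å long (0.87).

Where on this stretch does the energy reach its maximum? The transition state lies at 43% of the stretch of the path in which the bonds change. The height of that maximum comes to a 26.8 kcal/mol barrier in electronic energy above the minimum at the reactant end of the path at B3LYP-D3(BJ)/def2-SVP in the gas phase. Beside it stands a 33.5 kcal/mol barrier in electronic energy above the minimum at the reactant end of the path at ωB97M-V/def2-TZVP//B3LYP-D3(BJ)/def2-SVP in the gas phase. On the height, the blind forecast of 36.0 kcal/mol for the barrier in electronic energy above the minimum at the reactant end of the path at B3LYP-D3(BJ)/def2-SVP in the gas phase was 9.2 kcal/mol too high. The place of the saddle point comes next: the blind forecast that the transition state would be central holds: judged by how far the bond changes have come, the transition state is central. The forecast that the path would run in one stage holds: the path has a single stage.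

Do the two bridge bonds change together or one after the other? C6-C8 reaches half of its change at 43% of the stretch of the path in which the bonds change, and C11-C9 reaches half of its change at 45% of that stretch. At the transition state, C6-C8 and C11-C9 are about equally far along. On the sequence of the two, the blind forecast that C6-C8 would change before C11-C9 along the path stays open: the calculation does not settle it.

The same pair of bonds is worth reading once more at the far edge of the stretch, where the alkene and the ring are moving apart. 99% into the stretch of the path in which the bonds change, the electronic energy at B3LYP-D3(BJ)/def2-SVP in the gas phase stands at 5.3 kcal/mol above the minimum at the reactant end of the path; C11-C9 is 2.60 Å long (bond order 0.05), C6-C8 is 2.63 Å long (0.05). At 99% of that stretch the path is not yet at its end: the energy there lies 15.6 kcal/mol above the minimum at the product end of the path. The calculation gives a reaction energy of -10.3 kcal/mol in electronic energy between the minima at the two ends of the path at B3LYP-D3(BJ)/def2-SVP in the gas phase.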